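Which number do I give when someone asks for the barrier of this step?

Let us begin with the drawing, before any energy: `O=[C:8]=[C:6](Cl)Cl.CCOC(=O)[C:3]#[C:2]CC>>CCOC(=O)[C:3]1=[C:2](CC)[C:8](=O)[C:6]1(Cl)Cl`. On the left, C6 carries two chlorine atoms and is double-bonded to C8, which carries the oxygen. In the other molecule, C3 carries the ester group and C2 carries the ethyl group. On the right, C6-C3 and C8-C2 are new bonds, so a ring closes. C6-C8 drops to a single bond, and C2-C3 drops to a double bond. The product holds a four-membered ring, with the ester group and the ethyl group on its double bond. The step drawn here, read from left to right, is a [2+2] cycloaddition of a ketene with an alkyne to a cyclobutenone.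

So there is one saddle point to think about, and your question splits into several. How high does it stand? What happens to that height when we change the kind of energy, the level of theory or the medium?

We need a starting convention: what follows is electronic energy at ωB97M-V/def2-TZVP on geometries from B3LYP-D3(BJ)/def2-SVP in the gas phase, with each barrier counted from the separated molecules, wherever nothing else is named. On that footing, the calculation places the step at an 18.7 kcal/mol barrier at ωB97M-V/def2-TZVP//B3LYP-D3(BJ)/def2-SVP in the gas phase, in electronic energy, above the separated molecules.

Now stay at this saddle point and change only the kind of energy. With zero-point energy counted, the step has an 18.7 kcal/mol barrier at ωB97M-V/def2-TZVP//B3LYP-D3(BJ)/def2-SVP in the gas phase, in electronic energy with zero-point energy, above the separated molecules. Enthalpy gives an 18.5 kcal/mol barrier at ωB97M-V/def2-TZVP//B3LYP-D3(BJ)/def2-SVP in the gas phase, in enthalpy, above the separated molecules. The free energy brings a 31.3 kcal/mol barrier at ωB97M-V/def2-TZVP//B3LYP-D3(BJ)/def2-SVP in the gas phase, in free energy (harmonic, 1 atm), above the separated molecules. A different treatment of the low modes yields a 32.5 kcal/mol barrier at ωB97M-V/def2-TZVP//B3LYP-D3(BJ)/def2-SVP in the gas phase, in free energy (low modes after Grimme, 1 atm), above the separated molecules.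

One more choice hides inside every free energy. The standard state is the reference concentration or pressure at which each species is counted.

With the other reference, the step shows a 29.4 kcal/mol barrier at ωB97M-V/def2-TZVP//B3LYP-D3(BJ)/def2-SVP in the gas phase, in free energy (harmonic, 1 M), above the separated molecules. The low-mode treatment there yields a 30.6 kcal/mol barrier at ωB97M-V/def2-TZVP//B3LYP-D3(BJ)/def2-SVP in the gas phase, in free energy (low modes after Grimme, 1 M), above the separated molecules.

Next, go back to the bare electronic energy, keep the structures and change the level of theory. Here, on the geometries optimised at B3LYP-D3(BJ)/def2-SVP, the saddle point's and those of the minima on both sides, the barrier in electronic energy above the separated molecules in the gas phase comes to 10.8 kcal/mol at B3LYP-D3(BJ)/def2-SVP, 9.6 kcal/mol at B3LYP-D3(BJ)/6-31G(d), 16.4 kcal/mol at M06-2X/6-31G(d), 11.1 kcal/mol at PBE0-D3(BJ)/def2-TZVP and 18.7 kcal/mol at ωB97M-V/def2-TZVP. Let us take the comparisons one at a time. With B3LYP-D3(BJ)/def2-SVP as the reference, B3LYP-D3(BJ)/6-31G(d)//B3LYP-D3(BJ)/def2-SVP gives a barrier, counted from the separated molecules, that is 1.2 kcal/mol lower, in electronic energy in the gas phase. Next, with B3LYP-D3(BJ)/def2-SVP as the reference, M06-2X/6-31G(d)//B3LYP-D3(BJ)/def2-SVP gives a barrier, counted from the separated molecules, that is 5.6 kcal/mol higher, in electronic energy in the gas phase. Then, with B3LYP-D3(BJ)/def2-SVP as the reference, PBE0-D3(BJ)/def2-TZVP//B3LYP-D3(BJ)/def2-SVP moves the barrier, counted from the separated molecules, by no more than 0.3 kcal/mol, in electronic energy in the gas phase: the two values count as about the same.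

The medium comes last, and there are two continuum models for each of two solvents. Here, going from the gas phase to a conductor-like polarizable continuum model of acetonitrile at B3LYP-D3(BJ)/def2-SVP, in electronic energy, lowers the barrier, counted from the separated molecules, by 1.1 kcal/mol. Similarly, going from the gas phase to the SMD (solvation model based on density) continuum model of acetonitrile at B3LYP-D3(BJ)/def2-SVP, in electronic energy, lowers the barrier, counted from the separated molecules, by 1.7 kcal/mol. For the other solvent, going from the gas phase to a conductor-like polarizable continuum model of toluene at B3LYP-D3(BJ)/def2-SVP, in electronic energy, moves the barrier, counted from the separated molecules, by 0.6 kcal/mol: the two values count as about the same. Finally, going from the gas phase to the SMD (solvation model based on density) continuum model of toluene at B3LYP-D3(BJ)/def2-SVP, in electronic energy, moves the barrier, counted from the separated molecules, by 0.6 kcal/mol: the two values count as about the same.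

That leaves the far side of the saddle point, where the ring stands closed. The step has a -51.1 kcal/mol reaction energy at B3LYP-D3(BJ)/def2-SVP in the gas phase, in electronic energy, between the minima at the two ends of the path. The step also has a -52.4 kcal/mol reaction energy at ωB97M-V/def2-TZVP//B3LYP-D3(BJ)/def2-SVP in the gas phase, in electronic energy, between the minima at the two ends of the path.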